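The groups at the reacting atoms can be read off the reaction as drawn: `C=C[N:5]=[N+:9]=[N-:2].COC[CH:8]=[CH2:4]>>C=C[N:5]1[N:9]=[N:2][CH2:4][C@@H:8]1COC`. The step drawn here, read from left to right, is a 1,3-dipolar cycloaddition of an azide to an alkene.

The azide `C=C[N:5]=[N+:9]=[N-:2]` is a chain of three nitrogens, N5, N9 and N2, with the formal positive charge on the central atom N9 and the formal negative charge on the terminal atom N2. N5, at the other end of that chain, carries a vinyl group, and this group keeps its carbon-carbon double bond on both sides of the arrow. N2 carries no group at all. The alkene `[CH2:4]=[CH:8]COC` has its double bond between C8 and C4. C4 is a terminal methylene carbon with two hydrogens and no further group. C8 bears one hydrogen and a methoxymethyl group, so the ether oxygen stands one carbon away from C8, and a methyl group ends the chain beyond that oxygen. Each partner therefore has one substituted reacting end: N5 on the azide and C8 on the alkene.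

Two bonds form in this step. N5-C8 forms between the two substituted ends, and N2-C4 forms between the unsubstituted nitrogen and the methylene carbon. N5-N9 drops to a single bond, and C8-C4 drops to a single bond. N9-N2 is drawn as a double bond on both sides of the arrow. Every atom of both partners stays in the product `C=C[N:5]1[N:9]=[N:2][CH2:4][C@@H:8]1COC`, which holds a ring of five atoms, three nitrogens and two carbons, running N5, N9, N2, C4, C8 and back to N5. In that ring N5 carries the vinyl group and has three single bonds, and the formal charges of the azide are gone from the drawing. C4 is a methylene group between N2 and C8. C8 bears its hydrogen and the methoxymethyl group, and it is drawn with one defined configuration. At the saddle point the reacting atoms form a ring of five atoms.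

A bond's progress is the share made of its change in Wiberg bond order from end to end of the path; the energies, electronic, in the gas phase, at B3LYP-D3(BJ)/def2-SVP, count from the complex of the two partners. The barrier comes to 16.9 kcal/mol, the reaction energy to -25.4 kcal/mol. At the saddle point N5-C8 measures 2.18 Å (bond order 0.30) and N2-C4 measures 2.13 Å (bond order 0.37). The 434 steps of its class, computed alike, have a median of 35% for how far the two forming bonds have come at the saddle point, and eight of ten lie between 26% and 39%; here it is 34% on the mean: this step lies inside that span. Halved at the median of their reaction energies, -21.0 kcal/mol, these steps show a median of 34% at the saddle points of the more downhill half and of 37% in the other half: in this class the bonds have come less far at the saddle points of the more downhill steps; this step is of the more downhill half. Its class beside two others computed alike, in the order of their median reaction energies; each gives that median and the median of how far the bonds have come at the saddle points: a 1,3-dipolar cycloaddition of a nitrile ylide to an alkene, 166 steps: -61.9 kcal/mol, 23%; this step's class, 434 steps: -21.0 kcal/mol, 35%; a loss of carbon monoxide from a pyrrole-2,3-dione to an imidoylketene, 49 steps: +39.7 kcal/mol, 75%. A next step of this step's class has 9 points to allow for around the class's median: eight of ten or more of its steps keep within that; less far the more downhill that next step is. At the more reliable ωB97M-V/def2-TZVP the median reaction energy for the 1,3-dipolar cycloaddition of a nitrile ylide to an alkene would be about -70 kcal/mol in place of -61.9 kcal/mol. At ωB97M-V/def2-TZVP the median reaction energy for the loss of carbon monoxide from a pyrrole-2,3-dione to an imidoylketene would be about +31 kcal/mol in place of +39.7 kcal/mol.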